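What is attached where? The step as drawn is `CO[C:8]1=[C:2]([N+](=O)[O-])[CH2:4][N:5]=[N:9][CH2:7]1>>CO[C:8]([C:2]([N+](=O)[O-])=[CH2:4])=[CH2:7].[N:5]#[N:9]`. The starting ring has six atoms. C8 carries a methoxy group, C2 carries a nitro group, and these two carbons share the ring double bond. Methylene carbons stand beside them: C4 is bonded to C2, C7 to C8. Each methylene is tied to a nitrogen, C4 to N5 and C7 to N9, and N5 and N9 are doubly bonded to each other.

Which bonds must change? C4-N5 breaks and C7-N9 breaks. C4-C2 rises to a double bond, C8-C7 rises to a double bond, and C2-C8 drops to a single bond. N9-N5 ends as the triple bond of dinitrogen.

The step drawn here, read from left to right, is a retro-Diels-Alder loss of dinitrogen from a 3,6-dihydropyridazine to a diene.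

What can be claimed in advance? From these structures the forecaster reasoned that the strong triple bond of dinitrogen would make the loss far easier and far more exothermic than in a carbon-only ring. It reasoned that the methoxy and nitro groups would stabilise the product diene through conjugation. The forecaster expected the nitro group to lower the barrier a little. The forecaster concluded that the loss of dinitrogen would be strongly downhill and would still need a real climb.

How high is the saddle point? Unless something else is named, an energy here is an electronic energy at ωB97M-V/def2-TZVP on geometries from B3LYP-D3(BJ)/def2-SVP in the gas phase, and a barrier is counted from the reactant at its lowest located minimum. Here the calculation arrives at a barrier in electronic energy above the reactant at its lowest located minimum at ωB97M-V/def2-TZVP//B3LYP-D3(BJ)/def2-SVP in the gas phase that comes to 12.5 kcal/mol.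

The blind forecast of 32.0 kcal/mol for the barrier in electronic energy above the reactant at its lowest located minimum at ωB97M-V/def2-TZVP//B3LYP-D3(BJ)/def2-SVP in the gas phase lies 19.5 kcal/mol over the calculated value.

Does that figure depend on the method? On the geometries optimised at B3LYP-D3(BJ)/def2-SVP, the saddle point's and those of the minima on both sides, the barrier in electronic energy above the reactant at its lowest located minimum in the gas phase comes to 9.4 kcal/mol at B3LYP-D3(BJ)/def2-SVP, 10.9 kcal/mol at M06-2X/6-311+G(d,p), 12.3 kcal/mol at M06-2X/6-31G(d), 13.4 kcal/mol at ωB97X-D/def2-TZVP and 12.5 kcal/mol at ωB97M-V/def2-TZVP.

How far does each method stand from the one that supplied the geometries? In electronic energy in the gas phase, the change from B3LYP-D3(BJ)/def2-SVP to M06-2X/6-311+G(d,p)//B3LYP-D3(BJ)/def2-SVP raises the barrier, counted from the reactant at its lowest located minimum, by 1.6 kcal/mol, and in electronic energy in the gas phase, the change from B3LYP-D3(BJ)/def2-SVP to M06-2X/6-31G(d)//B3LYP-D3(BJ)/def2-SVP raises the barrier, counted from the reactant at its lowest located minimum, by 2.9 kcal/mol. In electronic energy in the gas phase, the change from B3LYP-D3(BJ)/def2-SVP to ωB97X-D/def2-TZVP//B3LYP-D3(BJ)/def2-SVP raises the barrier, counted from the reactant at its lowest located minimum, by 4.0 kcal/mol.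

What of a surrounding solvent? Going from the gas phase to a conductor-like polarizable continuum model of toluene at B3LYP-D3(BJ)/def2-SVP, in electronic energy, raises the barrier, counted from the reactant at its lowest located minimum, by 1.6 kcal/mol, and going from the gas phase to the SMD (solvation model based on density) continuum model of toluene at B3LYP-D3(BJ)/def2-SVP, in electronic energy, raises the barrier, counted from the reactant at its lowest located minimum, by 2.1 kcal/mol.

And a second solvent? Going from the gas phase to a conductor-like polarizable continuum model of acetonitrile at B3LYP-D3(BJ)/def2-SVP, in electronic energy, raises the barrier, counted from the reactant at its lowest located minimum, by 3.0 kcal/mol, and going from the gas phase to the SMD (solvation model based on density) continuum model of acetonitrile at B3LYP-D3(BJ)/def2-SVP, in electronic energy, raises the barrier, counted from the reactant at its lowest located minimum, by 3.9 kcal/mol.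

Where does the step end? The calculation records a -41.8 kcal/mol reaction energy in electronic energy between the minima at the two ends of the path at ωB97M-V/def2-TZVP//B3LYP-D3(BJ)/def2-SVP in the gas phase and a -35.4 kcal/mol reaction energy in electronic energy between the minima at the two ends of the path at B3LYP-D3(BJ)/def2-SVP in the gas phase. Next comes a -39.1 kcal/mol reaction energy in electronic energy between the separate, relaxed molecules of the two sides at ωB97M-V/def2-TZVP//B3LYP-D3(BJ)/def2-SVP in the gas phase. The blind forecast of -45.0 kcal/mol for the reaction energy in electronic energy between the separate, relaxed molecules of the two sides at ωB97M-V/def2-TZVP//B3LYP-D3(BJ)/def2-SVP in the gas phase lies 5.9 kcal/mol under the calculated value.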